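`C/[N:3]=[N+:4](/C)[O-:8].CO[C:2]#[CH:9]`

Five atoms make up the ring in which the bonds change: N3, N4 and O8 of `C/[N:3]=[N+:4](/C)[O-:8]`, and C2 and C9 of `CO[C:2]#[CH:9]`. N3 carries a methyl group and a double bond to N4. N4 carries the second methyl group, the positive formal charge and O8, which has the negative one. C2 bears the methoxy group and C9 bears the hydrogen.

The ends of the three-atom stretch are N3 and O8, and the ends of the triple bond are C2 and C9. Two pairings exist. On the substituted carbon at oxygen path, N3-C9 and O8-C2 are the new bonds: `C/[N:3]=[N+:4](/C)[O-:8].CO[C:2]#[CH:9]>>CO[C:2]1=[CH:9][N:3](C)[N:4](C)[O:8]1`. On the substituted carbon at nitrogen path, N3-C2 and O8-C9 are the new bonds: `C/[N:3]=[N+:4](/C)[O-:8].CO[C:2]#[CH:9]>>CO[C:2]1=[CH:9][O:8][N:4](C)[N:3]1C`. Each gives a five-membered ring, `CO[C:2]1=[CH:9][N:3](C)[N:4](C)[O:8]1` in the one case and `CO[C:2]1=[CH:9][O:8][N:4](C)[N:3]1C` in the other. In each, N3-N4 drops to a single bond, and the triple bond between C2 and C9 is drawn as a double bond in the product.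

What has to be known? How far have the new bonds come at each transition state? How high does each barrier stand? Which atoms carry what charge at those points? The drawings leave all three open. Bond changes and charges need a definition: by bond order is meant the Wiberg bond order in the IAO basis, by charge the IAO charge, at B3LYP-D3(BJ)/def2-SVP.

Take the substituted carbon at oxygen path. How far have N3-C9 and O8-C2 come at the saddle point? The two forming bonds have made 36% of their change in bond order on average at the transition state of the substituted carbon at oxygen path. How evenly do the two share that change? The measure here is a synchronicity of 0.89 at the transition state of the substituted carbon at oxygen path.

Now the rival, with N3-C2 and O8-C9 as the new bonds. The two forming bonds have made 37% of their change in bond order on average at the transition state of the substituted carbon at nitrogen path, and the structure comes with a synchronicity of 0.97 at the transition state of the substituted carbon at nitrogen path. At the transition state of the substituted carbon at nitrogen path, O8-C9 and N3-C2 are about equally far along. Do the two saddle points differ in these measures when set side by side? The mean share of their change in bond order that the two forming bonds have made at the transition state of the substituted carbon at nitrogen path, 37%, and that at the transition state of the substituted carbon at oxygen path, 36%, are about the same. The synchronicity at the transition state of the substituted carbon at oxygen path, 0.89, is smaller than that at the transition state of the substituted carbon at nitrogen path, 0.97. As for the position on the path, the transition state is early in both paths.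

The next thing to know is the height of each saddle point, and that needs a convention: the level is ωB97M-V/def2-TZVP//B3LYP-D3(BJ)/def2-SVP in the gas phase and the energies are given in electronic energy, unless something else is named; a barrier is counted from the separated molecules. Both paths start from the one pair of molecules, and the heights can be read against each other directly. In the calculation, going from the substituted carbon at nitrogen path to the substituted carbon at oxygen path lowers the barrier in electronic energy above the separated molecules at ωB97M-V/def2-TZVP//B3LYP-D3(BJ)/def2-SVP in the gas phase by 2.6 kcal/mol, from 29.2 kcal/mol to 26.6 kcal/mol. The substituted carbon at oxygen path is favoured over the substituted carbon at nitrogen path, of the paths computed. The method behind the geometries has its own pair of barriers, and a sceptic asks to see them as well. The barrier in electronic energy above the separated molecules at B3LYP-D3(BJ)/def2-SVP in the gas phase on the substituted carbon at nitrogen path, 22.6 kcal/mol, is higher than that on the substituted carbon at oxygen path, 20.5 kcal/mol.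

And the two products? The reaction energy in electronic energy between the separate, relaxed molecules of the two sides at ωB97M-V/def2-TZVP//B3LYP-D3(BJ)/def2-SVP in the gas phase on the substituted carbon at nitrogen path, -38.3 kcal/mol, is higher than that on the substituted carbon at oxygen path, -42.0 kcal/mol.

What remains is the charge at the two transition states. C2 and C9 come out with 0.19 e on C2 at the transition state of the substituted carbon at oxygen path and -0.31 e on C9. Their counterparts are 0.11 e on C2 at the transition state of the substituted carbon at nitrogen path and -0.22 e on C9. The ends of the three-atom stretch come next. The charge on N3 at the transition state of the substituted carbon at nitrogen path, -0.24 e, is more negative than that at the transition state of the substituted carbon at oxygen path, -0.19 e. The charge on O8 at the transition state of the substituted carbon at oxygen path, -0.43 e, is more negative than that at the transition state of the substituted carbon at nitrogen path, -0.37 e.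

Does the charge on O8 at the transition state go along with the barrier here?

In this pair the lower barrier in electronic energy above the separated molecules at ωB97M-V/def2-TZVP//B3LYP-D3(BJ)/def2-SVP in the gas phase goes with the more negative charge on O8 at the transition state.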